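The reacting atoms and their neighbours can be read off the drawn reaction: `C12=C(C(C[C@H]1[C@@H](C)CC[C@H](C2)[C:7](C(=O)O[C@@H]1[C@@]2(C)[C@@](C[C@@H](CC2)C(C(O)=O)=C)(O)C(C(=O)C)=C1)=[CH2:3])=O)C.C1[CH:9]CCCC1>>C1[C@@H]2C(C[C@H]([C:7]([CH2:3][CH:9]3CCCCC3)C(=O)O[C@@H]3[C@]4(C)CC[C@H](C[C@]4(O)C(=C3)C(=O)C)C(C(O)=O)=C)CC[C@@H]2C)=C(C1=O)C`

C3 is a terminal methylene carbon, double-bonded to C7. C7 bears the ester carbonyl carbon and a ring carbon that carries one hydrogen. C9 is the radical carbon of the cyclohexyl radical, bonded to two ring methylene carbons and one hydrogen.

Which bonds change? One bond forms, C3-C9. C7-C3 turns into a single bond. As drawn, the step is an addition of a carbon radical to the methylene end of an alkene that bears a carbonyl group.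

What should the structures alone lead one to anticipate? The forecaster expected a strongly exothermic step. It reasoned that the transition state should be early, with the forming bond long. The forecaster thought the ester group should let charge flow from the cyclohexyl radical into the alkene, which should reduce the barrier. The forecaster judged that the effects of the alkyl substituent on C7 would roughly cancel. It expected some contact between the partners to be partly lost at the transition state, and that loss would add slightly to the barrier. The forecaster reasoned that the association energy would drop out of the count, so the barrier should be positive.

How long is the forming bond at the saddle point? The computation finds C3-C9 at 2.32 Å at the saddle, with C7-C3 measuring 1.36 Å at the saddle. The guess of 2.30 Å for C3-C9 turned out 0.02 Å too short.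

What do the neighbouring structures show? The two minima have a C7-C3 distance of 1.33 Å in the path's first minimum and C7-C3 measuring 1.49 Å at the path's product end, along with C3-C9 at 1.55 Å at the product end of the path.

How high is the climb? Energies are gas-phase electronic energy, measured from the two partners' complex. The origin of both energies and geometries is a neural network potential named OrbMol v2. The climb comes out as a barrier of 3.7 kcal/mol. The blind forecast of 7.0 kcal/mol for the barrier was 3.3 kcal/mol too high. The barrier starts from one arrangement and conformer of the partners, and a lower one may exist.

Where does the step finish? The overall change is a reaction energy of -27.2 kcal/mol between the path's two minima. The potential was trained to match ωB97M-V with def2-TZVPD.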